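`CO[C:4]1=[CH:7][CH:1]=[CH:6]C1.FC(F)(F)[CH:2]=[O:3]>>CO[C@@:4]12C[C@@H:6]([CH:1]=[CH:7]1)[O:3][C@@H:2]2C(F)(F)F`

`C[C:4]1=[CH:7][CH:1]=[CH:6]C1.FC(F)(F)[CH:2]=[O:3]>>C[C@@:4]12C[C@@H:6]([CH:1]=[CH:7]1)[O:3][C@@H:2]2C(F)(F)F`

As drawn, from left to right, either reaction is a hetero-Diels-Alder reaction of a diene with a heterodienophile.

The single change between the two structures is the group on C4: the methoxy member has a methoxy group there, the methyl member a methyl group. Everything else is shared. In each member the diene is a cyclopentadiene, a five-membered carbon ring with double bonds C4-C7 and C1-C6 and a methylene carbon linking C4 and C6. The partner in both is trifluoroacetaldehyde: its aldehyde carbon C2 carries a trifluoromethyl group and is double-bonded to O3. Two bonds form: C4-C2 joins the substituted end of the diene to the aldehyde carbon, and C6-O3 joins the other end of the diene to the oxygen. No bond breaks outright. C4-C7, C1-C6 and C2-O3 each drops to a single bond, and C7-C1 rises to a double bond. The changed group stands directly on an atom that gains a bond. Each product is a bridged bicycle with C4 and C6 as bridgeheads, linked by the methylene carbon, by the C7-C1 alkene and by the C2-O3 unit, and the trifluoromethyl group remains on C2.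

One set of geometries, from B3LYP-D3(BJ)/def2-SVP, serves both levels; for either member a barrier is the height above the separated molecules; a gap is called only where it is larger than 1.0 kcal/mol; the numbers compared are electronic energies in the gas phase. The members are compared by their exo transition states, and the endo ones are left out.

At B3LYP-D3(BJ)/def2-SVP the calculation gives 10.9 kcal/mol for the methoxy member and 8.6 kcal/mol for the methyl member; the methyl member's is the lower by 2.3 kcal/mol.

The methoxy member comes to a barrier of 16.7 kcal/mol at B3LYP-D3(BJ)/def2-TZVP, the methyl member to one of 14.1 kcal/mol, a gap of 2.6 kcal/mol with the methyl member as the lower.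

The change from B3LYP-D3(BJ)/def2-SVP to B3LYP-D3(BJ)/def2-TZVP moves the methoxy member's barrier by +5.8 kcal/mol and the methyl member's by +5.5 kcal/mol: the gap (the methyl member's barrier less the methoxy member's) goes from -2.3 kcal/mol to -2.6 kcal/mol and so moves by 0.3 kcal/mol.

Taking the counted pairs of the class together, 509 pairs of 516 reactions, the sizes of the moves have these medians: 3.8 kcal/mol for a barrier, 0.3 kcal/mol for a gap; for eight of ten gaps the move is 0.9 kcal/mol or less; where the gap is called at B3LYP-D3(BJ)/def2-SVP, in 357 pairs, the order holds at B3LYP-D3(BJ)/def2-TZVP in 334, turns in 1 and is too close to call in 22; this pair is among those counted.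

As for a further pair of this class, the gap at B3LYP-D3(BJ)/def2-SVP carries over to B3LYP-D3(BJ)/def2-TZVP as it is, within 0.9 kcal/mol in eight cases of ten; a single barrier is another matter: its median move, 3.8 kcal/mol, is at least twice the gap's, 0.3 kcal/mol; the 0.9 kcal/mol comes from the spread of the gaps' moves and says nothing of the error of either level.

Worked on this pair: a move of 0.3 kcal/mol, within the allowance of 0.9 kcal/mol; the order of the two holds, with the methyl member the lower at B3LYP-D3(BJ)/def2-SVP as at B3LYP-D3(BJ)/def2-TZVP.

How often such an estimate holds was counted on some computed cases of the class; for further cases it may hold less often.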